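A: Take `COC(=O)[C@:8]12[C@H](C)[C@@H](Br)[C@H:7]([CH:3]=[CH:5]1)[O:2][C:9]2=O>>COC(=O)[C:8]1=[CH:5][CH:3]=[CH:7][C@H](Br)[C@H]1C.O=[C:9]=[O:2]`. C8 carries the methyl ester group and is bonded to C5 and to the lactone carbonyl carbon C9. C7 carries the ring oxygen O2 and is bonded to C3, and C3-C5 is drawn double. The carbon next to C8 bears a methyl group, and the carbon next to C7 bears the bromine.

B: What changes as drawn?

A: As drawn, from left to right, this step is a retro-Diels-Alder loss of carbon dioxide from the bicyclic adduct of a 2-pyrone and an alkene. C8-C9 and C7-O2 break. C5-C3 drops to a single bond, C8-C5 and C3-C7 rise to double bonds, and O2-C9 gains double-bond character.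

B: What would one expect from the structures alone?

A: The forecaster reasoned that six electrons move in a cycle. It judged that such a cycle would cost less than a stepwise biradical opening. The allylic C7 should lose its oxygen readily, and the ester should conjugate with the new double bond at C8. The forecaster expected the reaction to run downhill in electronic energy. It reasoned that release from the rigid cage and the stability of carbon dioxide would push that way, but that breaking two bonds would cost something.

B: How high is the saddle point?

A: To fix the terms, what follows is electronic energy at ωB97M-V/def2-TZVP on geometries from B3LYP-D3(BJ)/def2-SVP in the gas phase wherever nothing else is named, with each barrier counted from the reactant at its lowest located minimum. The saddle point stands at a barrier of 38.3 kcal/mol in electronic energy above the reactant at its lowest located minimum at ωB97M-V/def2-TZVP//B3LYP-D3(BJ)/def2-SVP in the gas phase. Concerning the climb, the blind forecast of 29.0 kcal/mol for the barrier in electronic energy above the reactant at its lowest located minimum at ωB97M-V/def2-TZVP//B3LYP-D3(BJ)/def2-SVP in the gas phase was 9.3 kcal/mol too low.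

B: Is that the whole story of the barrier?

A: It is one kind of energy. Zero-point energy is the vibrational energy that a molecule keeps even in its lowest state. Including it gives a barrier of 35.8 kcal/mol in electronic energy with zero-point energy above the reactant at its lowest located minimum at ωB97M-V/def2-TZVP//B3LYP-D3(BJ)/def2-SVP in the gas phase. Enthalpy brings a barrier of 36.1 kcal/mol in enthalpy above the reactant at its lowest located minimum at ωB97M-V/def2-TZVP//B3LYP-D3(BJ)/def2-SVP in the gas phase.

B: And free energy?

A: The harmonic treatment gives a barrier of 35.6 kcal/mol in free energy (harmonic, 1 atm) above the reactant at its lowest located minimum at ωB97M-V/def2-TZVP//B3LYP-D3(BJ)/def2-SVP in the gas phase. Grimme's treatment of the low modes gives a barrier of 35.6 kcal/mol in free energy (low modes after Grimme, 1 atm) above the reactant at its lowest located minimum at ωB97M-V/def2-TZVP//B3LYP-D3(BJ)/def2-SVP in the gas phase.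

B: What about the other standard state?

A: The harmonic form there gives a barrier of 35.6 kcal/mol in free energy (harmonic, 1 M) above the reactant at its lowest located minimum at ωB97M-V/def2-TZVP//B3LYP-D3(BJ)/def2-SVP in the gas phase. With Grimme's low modes it comes to a barrier of 35.6 kcal/mol in free energy (low modes after Grimme, 1 M) above the reactant at its lowest located minimum at ωB97M-V/def2-TZVP//B3LYP-D3(BJ)/def2-SVP in the gas phase.

B: Can the count start elsewhere?

A: The path has its own minimum at the reactant end, and that zero gives a barrier of 38.3 kcal/mol in electronic energy above the minimum at the reactant end of the path at ωB97M-V/def2-TZVP//B3LYP-D3(BJ)/def2-SVP in the gas phase.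

B: Where does the step lead?

A: The path ends with a reaction energy in electronic energy between the minima at the two ends of the path at ωB97M-V/def2-TZVP//B3LYP-D3(BJ)/def2-SVP in the gas phase that comes to -13.3 kcal/mol.

B: And on the geometry method alone?

A: There we find a reaction energy in electronic energy between the minima at the two ends of the path at B3LYP-D3(BJ)/def2-SVP in the gas phase that comes to -18.8 kcal/mol.

B: Once the products part?

A: Then we have a reaction energy in electronic energy between the separate, relaxed molecules of the two sides at ωB97M-V/def2-TZVP//B3LYP-D3(BJ)/def2-SVP in the gas phase that comes to -8.7 kcal/mol. The blind forecast of -14.0 kcal/mol for the reaction energy in electronic energy between the separate, relaxed molecules of the two sides at ωB97M-V/def2-TZVP//B3LYP-D3(BJ)/def2-SVP in the gas phase was 5.3 kcal/mol too low.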